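Exam question: given `C[N-:6][N+:9]#[C:7]C(F)(F)F.C/[CH:4]=[CH:3]\C1OCCO1>>C[N:6]1[N:9]=[C:7](C(F)(F)F)[C@@H:4](C)[C@H:3]1C1OCCO1`, trace the step along its path and state where its transition state lies and how high its barrier is.

The ring of atoms in which the bonds change has five members, and it runs N6, N9, C7, C4, C3 and back to N6. N6, N9 and C7 come from `C[N-:6][N+:9]#[C:7]C(F)(F)F`, while C4 and C3 come from `C/[CH:4]=[CH:3]\C1OCCO1`. As drawn, from left to right, this step is a 1,3-dipolar cycloaddition of a nitrile imine to an alkene. For the numbers further on, bond orders are Wiberg bond orders in the IAO basis and charges are IAO charges.

The structures come next. In the nitrile imine, N6 carries a methyl group and a formal negative charge. N9 carries a formal positive charge and stands between N6 and C7, and a triple bond joins it to C7. C7 carries the trifluoromethyl group. In the alkene, a double bond joins C4 and C3, C4 carries a methyl group, and C3 carries a five-membered ring with two oxygen atoms; the two groups are cis as drawn.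

Two bonds form: C7-C4 and N6-C3. Each joins one end of the three-atom chain to one carbon of the double bond. C4-C3 drops to a single bond. C7-N9 is drawn triple on the left and double on the right, and N6-N9 is drawn single on both sides. The formal charges are gone on the right, where a new five-membered ring stands.

Unless something else is named, barriers are counted from the complex of the two partners and given in electronic energy, in the gas phase, at B3LYP-D3(BJ)/def2-SVP. The pairs to watch along the path are C7 with C4 and N6 with C3. The point at 1% of the stretch of the path in which the bonds change has an electronic energy at B3LYP-D3(BJ)/def2-SVP in the gas phase of 4.6 kcal/mol above the complex of the two partners, with 2.72 Å for C7-C4 (bond order 0.06), 2.75 Å for N6-C3 (0.05).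

Where does the transition state lie? The transition state is reached at 32% of the stretch of the path in which the bonds change.

How high is the barrier? The calculation gives a barrier of 6.9 kcal/mol in electronic energy above the complex of the two partners at B3LYP-D3(BJ)/def2-SVP in the gas phase. Beside it stands a barrier of 9.9 kcal/mol in electronic energy above the complex of the two partners at ωB97M-V/def2-TZVP//B3LYP-D3(BJ)/def2-SVP in the gas phase.

How far have the bond changes come at the transition state? Judged by how far the bond changes have come at the transition state, 20% on average (under 40% early, over 60% late), the transition state is early; the per cent of the stretch says where it lies on the way, which is another measure. The path has a single stage.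

Back to the pairs C7 with C4 and N6 with C3. The point at 98% of the stretch of the path in which the bonds change has an electronic energy at B3LYP-D3(BJ)/def2-SVP in the gas phase of 44.8 kcal/mol below the complex of the two partners, with 1.61 Å for C7-C4 (bond order 0.95), 1.66 Å for N6-C3 (0.88). The path goes on beyond the point at 98% of that stretch: the energy there is still 21.1 kcal/mol above the minimum at the product end of the path. The step has a reaction energy that comes to -65.9 kcal/mol in electronic energy between the minima at the two ends of the path at B3LYP-D3(BJ)/def2-SVP in the gas phase.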